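A student asks: what does it take to swing the naphthalene past the tetrazole in this molecule? Start with the drawing: `n1[n:6][n:5](-[c:3]2[c:1](cc3ccccc3[cH:8]2)[F:2])[c:4](n1)C(=[O:9])Nc1ccc(cc1F)C1N(CCN=1)C`. Begin at the methyl group on the imidazoline ring, step to the fluorinated benzene ring that carries this ring, and continue through the amide nitrogen to the carbonyl carbon. That carbon sits on tetrazole carbon C4, and the neighbouring ring nitrogen N5 bonds to naphthalene carbon C3. N5-C3 is the moving part. A neural network potential named OrbMol v2 provided both energies and geometries. Now look at the atoms around that bond. The step is the passage of two linked aromatic rings through one plane. Next to the axis, N6 is bare, C4 bears an acyl carbon, C8 bears a hydrogen and C1 bears a fluorine. Going through the plane brings C4 past C8 and N6 past C1. Only this passage was computed, not the one that brings C4 past C1.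

The forecaster reasoned that the five-membered ring splayed its neighbours outward and eased both contacts in the flat form. Even so, the carbonyl pressing against H8 looked like a penalty, for the neighbouring ring hydrogen buttressed H8 and kept it from bending away, while the N6 lone pair repelled the fluorine lone pairs. Partial relief seemed available from the amide, which could stay roughly in the tetrazole plane with O9 turned toward H8, giving an attractive but compressed contact, or else twist aside. Some conjugation regained between the rings in the flat form was taken to trim the barrier further. At the start, the forecaster pictured the rings strongly twisted but short of perpendicular, with the electron-poor tetrazole keeping slight conjugation and O9 loosely near H8. The overall call was a modest barrier, well short of what locks the rotation.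

Here is what the calculation found. The angle between the two ring planes goes from about 60° at the outset to 3° at the top and to about 60° at the finish. For the twist at the start the guess, 60°, equals what was computed. The dihedral angle C4-N5-C3-C1 is 175° at the top. At the top N5-C3 comes to 1.44 Å; it is 1.42 Å at the outset and 1.42 Å at the finish. The angle C4-N5-C3 passes from 131° through 135° at the top to 131°. On the edge where C4 faces C8, the closest contact at the top is O9···H8 at 1.94 Å. Where N6 passes C1, N6···F2 closes to 2.54 Å at the top. The potential was built to copy ωB97M-V with def2-TZVPD. Now for the answer to the question. The measure is gas-phase electronic energy, from the first minimum, save where noted. The passage carries a 10.1 kcal/mol barrier in electronic energy and a barrier of 10.7 kcal/mol in free energy at 298 K, low modes treated after Grimme. The barrier is that of one initial conformer. The end lies at 0.0 kcal/mol in electronic energy against the start, which counts as level, and the free energy of the step at 298 K comes to 0.2 kcal/mol. The forecast of 6.0 kcal/mol for the barrier in electronic energy ended up 4.1 kcal/mol too low.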